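In the step `N[C:8](=O)[CH2:1][C@H:7]1C[O:6]1>>N[C:8](=O)[O:6]C[CH:7]=[CH2:1]`, an amide group and an epoxide ring stand on either side of a single methylene group. In this step, as in every member of its class, a carbon-oxygen bond forms, a carbon-carbon bond breaks, a carbon-oxygen bond breaks and a carbon-carbon single bond becomes a double bond; the members are steps that start from one molecule, all from two public data sets and recomputed here. Of a structure only the changing bonds, and which of them have an atom in common, decide on membership; 10 non-hydrogen atoms is the largest member's size. The reactant is a primary amide whose carbonyl carbon, C8, bears the amino group and the carbonyl oxygen and is bonded to the methylene carbon C1. C1 is bonded in turn to C7, a stereocentre that carries one hydrogen and belongs to the epoxide, a ring of three atoms made up of C7, the ring oxygen O6 and an unlabelled methylene carbon. C8 and O6 stand at the two ends of the chain C8, C1, C7, O6. C8-O6 is the new bond, and it joins the amide carbon to the epoxide oxygen. C8-C1 breaks, which separates the amide carbon from the carbon chain. C7-O6 breaks, which opens the ring at its substituted carbon. C1-C7 rises to a double bond. The product, `[CH2:1]=[CH:7]C[O:6][C:8](N)=O`, is allyl carbamate: C8 now bears the amino group, the carbonyl oxygen and O6, which links it to the former ring methylene carbon, and C7 and C1 are the two carbons of a terminal alkene, with one hydrogen on C7 and two on C1. Electronic energies in the gas phase, barriers from the minimum at the reactant end of the path; both levels on geometries from B3LYP-D3(BJ)/def2-SVP. The barrier of this step: 60.9 kcal/mol at B3LYP/def2-SVP; 59.8 kcal/mol at B3LYP-D3(BJ)/def2-SVP; the move, -1.1 kcal/mol. The class's own record, 343 steps computed alike: a median move of -0.1 kcal/mol, eight of ten from -0.8 kcal/mol to +0.4 kcal/mol: this step lies under the lower end of that span. The class's median move is small, -0.1 kcal/mol, so it is the allowance that counts; the barrier at B3LYP-D3(BJ)/def2-SVP of a next step computed alike is estimated by its barrier at B3LYP/def2-SVP with the class's median added, give or take 0.7 kcal/mol: in the class itself that held for eight of ten or more of the steps. This step's own barriers, 60.9 kcal/mol at B3LYP/def2-SVP and 59.8 kcal/mol at B3LYP-D3(BJ)/def2-SVP, differ by 1.1 kcal/mol; the sum with the median, 60.8 kcal/mol, is 1.0 kcal/mol off, outside the allowance. This step belongs to the 343 steps counted.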